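Looking at `C[Si:6](C)(C)[N:5](c1ccoc1)[CH:7]=[O:1]>>C[Si:6](C)(C)[O:1]/[CH:7]=[N:5]/c1ccoc1`, the forecaster thought of a closed cycle through Si6, N5, C7 and O1 that would carry the silicon across from nitrogen to oxygen. The step drawn here, read from left to right, is a 1,3-shift of a silyl group from nitrogen to oxygen.

What the drawing itself gives: on the left, Si6 carries three methyl groups and sits on N5, and N5 also bears the furan ring and the formyl carbon C7, which has its double bond to O1. On the right, the silyl group sits on O1 and the furan ring stays on N5. The three methyl groups stay on Si6 and C7 carries one hydrogen on both sides. So Si6-O1 forms and Si6-N5 breaks, while C7-O1 drops to a single bond and N5-C7 rises to a double bond.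

The forecaster reasoned that silicon would be strongly drawn to oxygen once the cycle had closed. It argued that the path would then run smoothly on toward O1. The forecaster thought N5 would be a willing leaving group since its lone pair would already be partly shared with the carbonyl. It also expected the furan ring to draw electron density from nitrogen and weaken the silicon-nitrogen bond further. Against all that, the barrier should come from the cycle itself and from silicon having to expand its coordination. For the geometry, the forecaster pictured a transition state that would be central, with both bonds about equally far along. It expected Si6-N5 to be stretched from its reactant length and Si6-O1 to remain longer than in the product. Of the two distances, the silicon-nitrogen one should be the longer.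

Now the calculation, starting with the two distances around silicon. On the nitrogen side the optimised structures have Si6-N5 at 1.82 Å at the reactant end of the path and Si6-N5 at 2.07 Å at the transition state. The forecast of 2.05 Å for Si6-N5 came out 0.02 Å too short, which counts as a hit. Over on the oxygen side come Si6-O1 at 1.73 Å at the product end of the path and Si6-O1 at 2.06 Å at the transition state. The forecast of 2.00 Å for Si6-O1 came out 0.06 Å too short, which counts as a hit.

Bonding next. Bond orders are Wiberg bond orders in the IAO basis and charges are IAO charges, at B3LYP-D3(BJ)/def2-SVP. Around silicon the calculation shows an Si6-O1 bond order of 0.36 at the transition state and an Si6-N5 bond order of 0.44. Around C7 sit an N5-C7 bond order of 1.48 and a C7-O1 bond order of 1.40. Si6-O1 has made 51% of its change in bond order, and Si6-N5 has made 41% of its change in bond order. The two forming and breaking bonds have made 46% of their change in bond order on average. The blind forecast that the transition state would be central holds: the saddle point is central.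

Then the charges, in pairs. The silicon pair is Si6 with a charge of 1.20 e at the reactant end of the path and Si6 with a charge of 1.20 e at the transition state. For nitrogen the pair is N5 with a charge of -0.43 e at the reactant end of the path and N5 with a charge of -0.34 e at the transition state. For oxygen it is O1 with a charge of -0.47 e at the reactant end of the path and O1 with a charge of -0.50 e at the transition state.

The path has a single stage. Energies last. The level is ωB97M-V/def2-TZVP//B3LYP-D3(BJ)/def2-SVP in the gas phase and the energies are given in free energy (low modes after Grimme, 1 M), unless something else is named; a barrier is counted from the reactant at its lowest located minimum. The balance of the step is a reaction energy of 0.6 kcal/mol in free energy (low modes after Grimme, 1 M) between the separate, relaxed molecules of the two sides at ωB97M-V/def2-TZVP//B3LYP-D3(BJ)/def2-SVP in the gas phase. For the climb, the calculation returns a barrier in free energy (low modes after Grimme, 1 M) above the reactant at its lowest located minimum at ωB97M-V/def2-TZVP//B3LYP-D3(BJ)/def2-SVP in the gas phase that comes to 19.7 kcal/mol. The blind forecast of 24.0 kcal/mol for the barrier in free energy (low modes after Grimme, 1 M) above the reactant at its lowest located minimum at ωB97M-V/def2-TZVP//B3LYP-D3(BJ)/def2-SVP in the gas phase came out 4.3 kcal/mol too high.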